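`C[C:3]1(C)[O:1][CH:4]=[C:8]1C(=O)C(F)(F)F`

We have one bond to break, O1-C3, and no new connection to make, and we put the step on the board as `C[C:3]1(C)[O:1][CH:4]=[C:8]1C(=O)C(F)(F)F>>C[C:3](C)=[C:8](C(=O)C(F)(F)F)[CH:4]=[O:1]`. The step drawn here, read from left to right, is a four-electron ring opening of a 2H-oxete. The reactant `C[C:3]1(C)[O:1][CH:4]=[C:8]1C(=O)C(F)(F)F` holds a ring of four atoms. Let us walk slowly round it. O1 is joined to C3 and to C4. C3 carries two methyl groups. C4 carries a single hydrogen and is double-bonded to C8, and C8 carries the carbonyl group with the trifluoromethyl group on it. Now we look across the arrow. O1-C4 rises to a double bond, C8-C3 rises to a double bond, and C4-C8 drops to a single bond.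

That leaves us with some questions for the board. How far has O1-C3 stretched by the saddle point? How far have the other ring bonds travelled by then? Does electron density gather on the oxygen as it parts from C3? How high is the climb, and where does the step end?

We take the stretch to begin with. The optimised structures show an O1-C3 distance of 1.52 Å at the reactant end of the path, and then an O1-C3 distance of 2.14 Å at the transition state. To talk about progress we need our terms on the board: charges are IAO charges and bond orders are Wiberg bond orders in the IAO basis, at B3LYP-D3(BJ)/def2-SVP. The breaking bond stands at a bond order of 0.34 for O1-C3 at the transition state, and O1-C3 has made 64% of its change in bond order. Around the ring, the same structure carries a bond order of 1.52 for O1-C4, a bond order of 1.11 for C8-C3 and a bond order of 1.33 for C4-C8.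

What about the electrons of the breaking bond? On the oxygen we find -0.33 e on O1 at the reactant end of the path, and then -0.43 e on O1 at the transition state. On the carbon that it leaves we find 0.27 e on C3 at the reactant end of the path, and then 0.32 e on C3 at the transition state.

Where does this structure stand on the way from reactant to product? The saddle point is late, and the path has a single stage.

Now we can ask about the height of the climb. The level is ωB97M-V/def2-TZVP//B3LYP-D3(BJ)/def2-SVP in the gas phase and the energies are given in electronic energy, unless something else is named; a barrier is counted from the reactant at its lowest located minimum. Level after level on the same structures (the saddle point and the minima on both sides, from B3LYP-D3(BJ)/def2-SVP), the barrier in electronic energy above the reactant at its lowest located minimum in the gas phase reads 18.9 kcal/mol at B3LYP-D3(BJ)/def2-SVP, 24.5 kcal/mol at M06-2X/6-311+G(d,p), 21.7 kcal/mol at PBE0-D3(BJ)/def2-TZVP, 22.5 kcal/mol at ωB97X-D/def2-TZVP and 22.4 kcal/mol at ωB97M-V/def2-TZVP. What does a continuum around the molecule do to that climb? At B3LYP-D3(BJ)/def2-SVP, in electronic energy, a conductor-like polarizable continuum model of toluene in place of the gas phase lowers the barrier, counted from the reactant at its lowest located minimum, by 1.3 kcal/mol. At B3LYP-D3(BJ)/def2-SVP, in electronic energy, a conductor-like polarizable continuum model of acetonitrile in place of the gas phase lowers the barrier, counted from the reactant at its lowest located minimum, by 2.4 kcal/mol.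

Where does the step end? For the open product `CC(C)=C(C=O)C(=O)C(F)(F)F` we arrive at a -10.4 kcal/mol reaction energy in electronic energy between the reactant and the product, each at its lowest located minimum at ωB97M-V/def2-TZVP//B3LYP-D3(BJ)/def2-SVP in the gas phase.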